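`N#Cc1cccc([C@@H:1]2[CH:8]=[CH:7][CH2:6][S@:9](=O)[O:3]2)c1`

Start with C6-S9 and C1-O3, the two bonds that have to be broken, and find them in the step as drawn: `N#Cc1cccc([C@@H:1]2[CH:8]=[CH:7][CH2:6][S@:9](=O)[O:3]2)c1>>N#Cc1cccc(/[CH:1]=[CH:8]/[CH:7]=[CH2:6])c1.O=[S:9]=[O:3]`. As drawn, from left to right, this step is a retro-hetero-Diels-Alder loss of sulfur dioxide from a sultine to a diene.

What are you looking at on the left? A six-membered ring, with C1, C8, C7, C6, S9 and O3 in that order around it: four carbons, one sulfur and one oxygen. C1 holds one hydrogen, the ring oxygen O3 and, outside the ring, a benzene ring that carries a cyano group in the meta position. C8 and C7 share the one carbon-carbon double bond of the six-membered ring. C6 is a methylene carbon bonded to S9. And the sulfur? S9 holds C6, O3 and one further oxygen, doubly bonded and outside the ring. Both C1 and S9 are drawn as stereocentres.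

Now go around the ring. Breaking C6-S9 and C1-O3 opens it at two places and releases S9 with both of its oxygens. What changes on the carbon side? C6-C7 rises to a double bond, C8-C1 rises to a double bond, and C7-C8 drops to a single bond. On the sulfur side, O3-S9 rises to a double bond. Do any two atoms that were unbonded on the left become bonded on the right? None do: every other change is a change of bond order. What is new on the right is an open chain of four carbons with two double bonds: C1 now bears the benzene ring and one hydrogen, the C8-C1 double bond is drawn trans, and C6 is a methylene end. S9 and its two oxygens stand apart as sulfur dioxide.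

Counted from the reactant at its lowest located minimum: electronic energies, gas phase, geometries from B3LYP-D3(BJ)/def2-SVP throughout. At M06-2X/def2-TZVP this step's barrier is 20.6 kcal/mol, at ωB97M-V/def2-TZVP 20.6 kcal/mol: a move by 0.0 kcal/mol. Of its class 82 steps are computed alike: for them that move has a median of -0.1 kcal/mol, and eight of ten lie between -0.9 kcal/mol and +0.4 kcal/mol: this step lies inside that span. The class's median move, -0.1 kcal/mol, is small: what counts on a next step of this class computed alike is the allowance: the barrier at M06-2X/def2-TZVP with the median added came within 0.8 kcal/mol of the barrier at ωB97M-V/def2-TZVP in eight of ten or more of these steps. On this step itself 20.6 kcal/mol with the median added gives 20.5 kcal/mol, 0.1 kcal/mol from the 20.6 kcal/mol at ωB97M-V/def2-TZVP: within that allowance; with nothing added the two barriers lie 0.0 kcal/mol apart; this step is one of the 82 steps counted.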